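Let us start with the bonds that have to be made and broken in `COC(=O)c1ccc([S@:2]([CH2:8][CH:9]=[CH2:4])=[O:3])cc1>>COC(=O)c1ccc([S:2][O:3][CH2:4][CH:9]=[CH2:8])cc1`. Read the two sides against each other. C4-O3 forms and C8-S2 breaks. What about the three carbons of the allyl unit? C9-C8 rises to a double bond and C4-C9 drops to a single bond. And the sulfur? S2-O3 drops to a single bond, and the sulfur ends up joined to O3 and to the ring that carries the ester group. So the allyl unit has changed ends: C8 held the sulfur on the left, and C4 holds the oxygen on the right.

The step drawn here, read from left to right, is a [2,3]-sigmatropic rearrangement of an allylic sulfoxide or selenoxide (the Mislow-Evans type).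

At the saddle point, the reacting atoms S2, O3, C4, C9 and C8 form a ring of five atoms. Where was that structure found? The saddle point and the minima on both sides were optimised at B3LYP-D3(BJ)/def2-SVP in the gas phase, and every other level here is a single point on those geometries. You now have two open questions. How high is the barrier, and how far do the barrier and the reaction energy differ from level to level?

Energies are given in electronic energy at B3LYP-D3(BJ)/def2-SVP in the gas phase, unless something else is named, and a barrier is counted from the reactant at its lowest located minimum. The calculation gives a barrier in electronic energy above the reactant at its lowest located minimum at B3LYP-D3(BJ)/def2-SVP in the gas phase that comes to 10.9 kcal/mol. Across the whole step stands a reaction energy in electronic energy between the separate, relaxed molecules of the two sides at B3LYP-D3(BJ)/def2-SVP in the gas phase that comes to -10.7 kcal/mol.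

Now for the other levels, which come in two pairs: the members of the first pair share one basis set, and those of the second pair share another. Take the first pair, which opens with a barrier in electronic energy above the reactant at its lowest located minimum at B3LYP/6-31G(d)//B3LYP-D3(BJ)/def2-SVP in the gas phase that comes to 13.2 kcal/mol. Beside it stands a reaction energy in electronic energy between the separate, relaxed molecules of the two sides at B3LYP/6-31G(d)//B3LYP-D3(BJ)/def2-SVP in the gas phase that comes to -9.8 kcal/mol. Going from B3LYP-D3(BJ)/def2-SVP to B3LYP/6-31G(d)//B3LYP-D3(BJ)/def2-SVP, in electronic energy in the gas phase, raises the barrier, counted from the reactant at its lowest located minimum, by 2.2 kcal/mol.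

What does the partner in this pair give? You find a barrier in electronic energy above the reactant at its lowest located minimum at B3LYP-D3(BJ)/6-31G(d)//B3LYP-D3(BJ)/def2-SVP in the gas phase that comes to 12.7 kcal/mol. For the whole step there is a reaction energy in electronic energy between the separate, relaxed molecules of the two sides at B3LYP-D3(BJ)/6-31G(d)//B3LYP-D3(BJ)/def2-SVP in the gas phase that comes to -8.1 kcal/mol. Going from B3LYP-D3(BJ)/def2-SVP to B3LYP-D3(BJ)/6-31G(d)//B3LYP-D3(BJ)/def2-SVP, in electronic energy in the gas phase, raises the barrier, counted from the reactant at its lowest located minimum, by 1.8 kcal/mol.

On to the second pair. How high is the saddle point here? One member gives a barrier in electronic energy above the reactant at its lowest located minimum at M06-2X/6-311+G(d,p)//B3LYP-D3(BJ)/def2-SVP in the gas phase that comes to 18.7 kcal/mol. Its figure for the whole step is a reaction energy in electronic energy between the separate, relaxed molecules of the two sides at M06-2X/6-311+G(d,p)//B3LYP-D3(BJ)/def2-SVP in the gas phase that comes to -9.7 kcal/mol. Going from B3LYP-D3(BJ)/def2-SVP to M06-2X/6-311+G(d,p)//B3LYP-D3(BJ)/def2-SVP, in electronic energy in the gas phase, raises the barrier, counted from the reactant at its lowest located minimum, by 7.8 kcal/mol.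

And the remaining level? There you read a barrier in electronic energy above the reactant at its lowest located minimum at ωB97X-D/6-311+G(d,p)//B3LYP-D3(BJ)/def2-SVP in the gas phase that comes to 19.8 kcal/mol. The two sides of the step then stand apart by a reaction energy in electronic energy between the separate, relaxed molecules of the two sides at ωB97X-D/6-311+G(d,p)//B3LYP-D3(BJ)/def2-SVP in the gas phase that comes to -6.6 kcal/mol. Going from B3LYP-D3(BJ)/def2-SVP to ωB97X-D/6-311+G(d,p)//B3LYP-D3(BJ)/def2-SVP, in electronic energy in the gas phase, raises the barrier, counted from the reactant at its lowest located minimum, by 8.8 kcal/mol. Outside that comparison, ωB97M-V/def2-TZVP, which benchmarks usually find more accurate, gives this step a barrier of 23.9 kcal/mol and a reaction energy of 0.0 kcal/mol on the same geometries. By experiment, the equilibrium between an allylic sulfoxide and its sulfenate usually lies on the side of the sulfoxide.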